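`CC[CH:1]=[N+:6]=[N-:3].C/[N:8]=[CH:5]/CC(F)(F)F`

The ring of atoms in which the bonds change has five members at the saddle point of this step, and they run C1, N6, N3, N8 and C5 around it: `CC[CH:1]=[N+:6]=[N-:3].C/[N:8]=[CH:5]/CC(F)(F)F>>CC[C@H:1]1[N:6]=[N:3][N:8](C)[C@@H:5]1CC(F)(F)F`. The step drawn here, read from left to right, is a 1,3-dipolar cycloaddition of a diazo compound to an imine.

The diazo compound, `CC[CH:1]=[N+:6]=[N-:3]`, is a chain of three carbons that ends in two nitrogens. C1, the carbon at that end of the chain, carries one hydrogen and an ethyl group and is joined by a double bond to N6. N6 bears the formal positive charge and is joined by a double bond to the terminal nitrogen N3, which bears the formal negative charge and carries no further group. The imine, `C/[N:8]=[CH:5]/CC(F)(F)F`, is neutral, and its double bond joins C5 to N8. N8 carries a methyl group. C5 carries one hydrogen and a methylene group, and that methylene group bears a trifluoromethyl group. The diazo compound thus brings three of the reacting atoms and the imine brings two.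

Two bonds form: C1-C5 links the chain carbon of the diazo compound to the carbon of the imine, and N3-N8 links the terminal nitrogen to the imine nitrogen. C1-N6 drops to a single bond, and C5-N8 drops to a single bond. Between N6 and N3 a double bond is drawn on both sides of the arrow. No bond is drawn as breaking.

The product, `CC[C@H:1]1[N:6]=[N:3][N:8](C)[C@@H:5]1CC(F)(F)F`, is an uncharged triazoline, a five-membered ring closed by the new bonds C1-C5 and N3-N8. C1 and C5 are now drawn as stereocentres, each with one hydrogen and its original carbon group, and N8 now bears three single bonds.

Counted from the separated molecules; in this class two molecules meet at the saddle point; all at B3LYP-D3(BJ)/def2-SVP, geometries and harmonic frequencies too, as ideal gases at 298.15 K and 1 atm each. Added here are the changes in zero-point energy and thermal enthalpy and the entropy term, which is minus the temperature times the change in entropy. 13.8 kcal/mol in electronic energy, 28.5 kcal/mol in free energy: a correction of +14.7 kcal/mol. By itself the entropy term is +13.9 kcal/mol: two molecules that moved freely are one unit at the saddle point, and that motion is now vibration. In the 54 reactions counted for this class the median correction is +14.7 kcal/mol, four in five from +13.8 kcal/mol to +15.8 kcal/mol; here it lies inside that range. For a further reaction of the class: its electronic barrier plus 14.7 kcal/mol, margin 1.1 kcal/mol: enough in at least four of five counted reactions. Here: 28.5 kcal/mol by the sum, 28.5 kcal/mol by the calculation: 0.0 kcal/mol apart, inside the margin.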